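`C[C:4]([C:8](N)(N)[CH3:5])=[C:1]=N`

Two bonds carry this step. C5-C8 breaks and C5-C1 forms. I write the reactant down to see it: `C[C:4]([C:8](N)(N)[CH3:5])=[C:1]=N`. The product is `[H]/N=[C:1](\[C:4](C)=[C:8](N)N)[CH3:5]`.

I read the reactant. C5 is a methyl carbon. It hangs on C8, and C8 also bears two amino groups. C8 is bonded to C4. C4 bears a methyl group of its own and is doubly bonded to C1. C1 is doubly bonded to nitrogen as well, so C1 is the middle atom of a cumulated unit.

I read the product. The methyl carbon C5 now hangs on C1. C1 keeps one double bond, the one to nitrogen. C4-C1 drops to a single bond. C8-C4 rises to a double bond. The two amino groups stay where they were.

So a methyl group changes its place from C8 to C1, with C4 between them. The reacting atoms C5, C8, C4 and C1 make a ring of four atoms at the saddle point. That is my frame.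

Now my questions. How long are the two bonds to C5 at the saddle point? Which of them has changed further? What do the two bonds of the backbone look like there? What charge does the methyl carbon hold between its two partners?

Lengths come before anything else. The calculation gives 2.31 Å for C5-C8 and 2.14 Å for C5-C1 at the transition state.

Lengths alone do not tell me shares of change. I need bond orders, and a convention for them: the charges are IAO charges and the bond orders are of Wiberg's kind, in the IAO basis, at B3LYP-D3(BJ)/def2-SVP on the data set's geometries. The calculation gives a C5-C8 bond order of 0.30 at the transition state and a C5-C1 bond order of 0.39. On the shares: C5-C8 has made 70% of its change in bond order, and C5-C1 has made 38% of its change in bond order. I commit to the comparison: C5-C8 is further along than C5-C1 at the transition state. On where the saddle point stands between the two sides: on average the two forming and breaking bonds stand at 54% of their change in bond order at the transition state, and this is a central transition state.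

Next the backbone. The calculation finds a C4-C1 bond order of 1.57 at the transition state and a C8-C4 bond order of 1.02.

Now the charges on the three carbons of the shift. The calculation puts a charge of -0.60 e on C5, with a charge of 0.21 e on C1 and a charge of 0.34 e on C8.

The geometry is done. How high is the climb? I fix the convention for energies: energies are given in electronic energy at B3LYP-D3/TZVP in the gas phase, unless something else is named, and a barrier is counted from the reactant as the data set optimised it on its own. The RGD1 data set gives the energies, at B3LYP-D3/TZVP; ours, on the set's geometries, are the bond orders and charges, at B3LYP-D3(BJ)/def2-SVP; the set assigned the saddle point to this reaction with a trained classifier, and it reports no path followed from it at a DFT level. The data set lists this step in the opposite direction: the side told here as the reactant is the one that it lists as the product, and the barrier told here is counted from the data set's own energies of the saddle point and of that side.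

For the methyl shift the calculation gives a barrier in electronic energy at B3LYP-D3/TZVP in the gas phase (above the reactant as the data set optimised it on its own) that comes to 58.4 kcal/mol.

How do the two sides compare? The calculation gives a -16.2 kcal/mol reaction energy in electronic energy at B3LYP-D3/TZVP in the gas phase (between the molecules of the two sides, each as the data set optimised it on its own).

And the way back? The calculation gives a 74.6 kcal/mol reverse barrier in electronic energy at B3LYP-D3/TZVP in the gas phase (above the product as the data set optimised it on its own).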